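`CC(C)[C:3](C(C)C)=[CH:4][CH2:6][N:7]=[N+:8]=[N-:9]`

Take N9-C3, the bond you have to make, and N7-C6, the bond you have to break, in `CC(C)[C:3](C(C)C)=[CH:4][CH2:6][N:7]=[N+:8]=[N-:9]>>CC(C)[C:3](C(C)C)([CH:4]=[CH2:6])[N:9]=[N+:8]=[N-:7]`. As drawn, from left to right, this step is a [3,3]-sigmatropic shift of an allylic azide (Winstein rearrangement). What is the reactant? Read it along the carbon chain: C6 is a methylene carbon, C4 carries one hydrogen, and C3 carries none. The azide hangs on C6 through N7, N8 stands in the middle of the azide, and N9 is its free terminal nitrogen, drawn with the formal negative charge. What sits at C3, the carbon that N9 has to reach? Two isopropyl groups, both on that one carbon. Which bonds of the carbon chain change? C4-C3 drops to a single bond, and C6-C4 rises to a double bond. And what is new in the product? C3 now bears N9, the two isopropyl groups and C4, with C4 and C6 forming a vinyl group, while N7 is the free terminal nitrogen and holds the formal negative charge. Geometries from B3LYP-D3(BJ)/def2-SVP; on them electronic energies in the gas phase, barriers from the reactant at its lowest located minimum. This step's barrier is 23.3 kcal/mol at B3LYP-D3(BJ)/def2-SVP and 21.7 kcal/mol at B3LYP-D3(BJ)/def2-TZVP: it moves by -1.6 kcal/mol. That move has a median of -2.2 kcal/mol in its class (71 steps computed alike) and runs from -2.6 kcal/mol to -1.6 kcal/mol in eight of ten: this step lies at the upper edge of that span. For a next step of this class computed alike, add the class's median to its barrier at B3LYP-D3(BJ)/def2-SVP and allow 0.6 kcal/mol either way for the barrier at B3LYP-D3(BJ)/def2-TZVP: eight of ten or more of the counted steps lay inside. Taken as it is, this step's barrier at B3LYP-D3(BJ)/def2-SVP misses the one at B3LYP-D3(BJ)/def2-TZVP by 1.6 kcal/mol; with the median added it reads 21.1 kcal/mol and misses by 0.6 kcal/mol: within the allowance. The 71 steps counted include this step.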